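Which bonds have to go in `CS[C:3]1=[CH:11][C@:8]2(c3ccccc3)[CH:7]=[CH:5][C@H:9]1[C:2](=O)[O:4]2>>O=[C:2]=[O:4].CS[c:3]1[cH:9][cH:5][cH:7][c:8](-c2ccccc2)[cH:11]1`? Two, and you can name them by their labels: C9-C2 breaks and C8-O4 breaks. As drawn, from left to right, this step is a retro-Diels-Alder loss of carbon dioxide from the bicyclic adduct of a 2-pyrone and an alkyne.

Now take the reactant apart atom by atom, as at the board. Where does C9 sit? It is a ring carbon with one hydrogen, bonded to C5, to C3 and to the carbonyl carbon C2. And C8? It carries no hydrogen: it is bonded to C7, to C11, to the ring oxygen O4 and to a phenyl group. So C8 and C9 are the two bridgeheads of the bicycle, and three bridges run between them. One bridge is C7 and C5, joined by the double bond C5-C7. Another is C11 and C3, joined by the double bond C3-C11. The third is the ester bridge, O4 and C2, and C2 also bears its carbonyl oxygen.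

What sits on or next to the reacting atoms? The phenyl group stands on C8, right at one of the breaking bonds. C9 bears only its hydrogen, but its neighbour C3 carries the methylthio group, with the sulfur bonded straight to C3. C11, between C3 and C8, bears a hydrogen, and so do C7 and C5.

What leaves? C2 and O4 go off as one unit and take the carbonyl oxygen with them. That unit is carbon dioxide, and O4-C2 rises to a double bond. Look for a new link between atoms that were unbonded in the reactant, and you find none.

What stays behind? Six carbons stay: C3, C9, C5, C7, C8 and C11, and they make up the benzene ring of the second product. C9-C5, C9-C3, C7-C8 and C8-C11 are single bonds in the reactant, and they gain double-bond character in that ring. Follow the groups around it: the phenyl group on C8, the methylthio group on C3, and C11 with its hydrogen between them. You begin, then, with one molecule and end with two.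

At B3LYP-D3(BJ)/def2-SVP in the gas phase: electronic energies, counted from the minimum at the reactant end of the path; a bond's progress is the share made of its change in Wiberg bond order between the path's two ends. The barrier comes to 9.0 kcal/mol, the reaction energy to -55.0 kcal/mol. At the saddle point C9-C2 measures 1.64 Å (bond order 0.77) and C8-O4 measures 1.90 Å (bond order 0.47). At the saddle point the two breaking bonds have come 30% of their way on the mean; its class, 372 steps computed alike, has a median of 39%, with eight of ten from 36% to 41%: this step lies under the lower end of that span. These steps split at their median reaction energy, -53.4 kcal/mol: the more downhill half has its saddle points at a median of 39%, the other half at 39%: within a point of each other: in this class the two halves do not part; this step is of the more downhill half. Beside two other classes computed alike, from the most downhill on, each with its median reaction energy and the median of how far the bonds have come at its saddle points: this step's own class, 372 steps: -53.4 kcal/mol, 39%; 227 steps of the kind a 1,3-dipolar cycloaddition of an azimine to an alkene: -29.2 kcal/mol, 38%; 113 steps of the kind a loss of dihydrogen from a cyclohexa-1,4-diene to an arene: -2.4 kcal/mol, 48%. Of every 100 steps of this step's class 0 have the bond in C9-C2's place further along at the saddle point, 83 the one in C8-O4's place, and in 17 the two are level or no call can be made; in this step C8-O4 is the further along. In this step's class the bonds have come within 3 points of the class's median in eight of ten or more of the steps: so much to allow for on a next step of the class.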